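`FC(F)[C:3]#[N+:6][CH2-:5].CCC[C:7]#[N:1]`

Two bonds have to be made, C3-C7 and C5-N1, and the drawing marks none as broken: `FC(F)[C:3]#[N+:6][CH2-:5].CCC[C:7]#[N:1]>>CCC[C:7]1=[N:1][CH2:5][N:6]=[C:3]1C(F)F`. Do not take the labels on trust; read them off atom by atom. C3 carries the difluoromethyl group and stands in a triple bond to N6. N6 bears the formal positive charge. C5 is a methylene end, attached to N6, and bears the formal negative charge. In the other partner C7 is the carbon of the cyano group, with a propyl chain on it, and N1 is the nitrogen of that group. C7-N1 is drawn triple on the left of the arrow and double on the right, and so is C3-N6. So C3 and C5, the two outer atoms of the chain C3, N6, C5, each find a new neighbour: C3 takes C7, and C5 takes N1. The two fluorine atoms stay on their carbon in the drawing, and the propyl chain stays on C7. The product as drawn holds a ring of five atoms.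

The step drawn here, read from left to right, is a 1,3-dipolar cycloaddition of a nitrile ylide to a cyano group.

Energies and timing lie beyond the drawing, and numbers need a convention. Unless something else is named, barriers are counted from the complex of the two partners and given in electronic energy, in the gas phase, at B3LYP-D3(BJ)/def2-SVP. The bond orders are of Wiberg's kind, in the IAO basis.

Start at the two gaps that must close. How far apart are C3 and C7, and C5 and N1, at the point nearest the start of the stretch that can be inspected? In the calculation, at 2% of the stretch of the path in which the bonds change, the electronic energy at B3LYP-D3(BJ)/def2-SVP in the gas phase is 10.7 kcal/mol above the complex of the two partners, with C3-C7 at 2.58 Å (bond order 0.07), C5-N1 at 2.73 Å (0.05).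

How high is the climb that C3-C7 and C5-N1 have to pay for? The calculation finds a barrier that comes to 15.8 kcal/mol in electronic energy above the complex of the two partners at B3LYP-D3(BJ)/def2-SVP in the gas phase. Beside it stands a barrier that comes to 15.8 kcal/mol in electronic energy above the complex of the two partners at ωB97M-V/def2-TZVP//B3LYP-D3(BJ)/def2-SVP in the gas phase.

Where, then, does that transition state lie? The transition state is reached at 37% of the stretch of the path in which the bonds change. What do C3-C7 and C5-N1 show at that spot? At 37% of the stretch of the path in which the bonds change, the electronic energy at B3LYP-D3(BJ)/def2-SVP in the gas phase is 15.8 kcal/mol above the complex of the two partners, with C3-C7 at 2.25 Å (bond order 0.27), C5-N1 at 2.32 Å (0.23). And how far have the bond changes come there, by a count of the changes themselves? Judged by how far the bond changes have come at the transition state, 24% on average (under 40% early, over 60% late), the transition state is early; the per cent of the stretch says where it lies on the way, which is another measure. Has one of the two new bonds stolen a march at that transition state? C3-C7 and C5-N1 are about equally far along at the transition state.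

Then does the rest of the path separate them, with C3-C7 changing first and C5-N1 only afterwards? Along the path C3-C7 and C5-N1 change together. A sceptic wants that in figures: by what point has each bond made its mid-way change? C3-C7 has made half of its change by 56% of the stretch of the path in which the bonds change, and C5-N1 has made half of its change by 57% of that stretch. The path has a single stage.

Now look once more at C3 and C7, and at C5 and N1: how short have the new bonds become at the last point inspected? At 99% of the stretch of the path in which the bonds change, the electronic energy at B3LYP-D3(BJ)/def2-SVP in the gas phase is 37.0 kcal/mol below the complex of the two partners, with C3-C7 at 1.62 Å (bond order 0.96), C5-N1 at 1.49 Å (0.99). From the point at 99% of that stretch the energy has 16.1 kcal/mol yet to fall to the minimum at the product end of the path. The calculation gives a reaction energy that comes to -53.1 kcal/mol in electronic energy between the minima at the two ends of the path at B3LYP-D3(BJ)/def2-SVP in the gas phase.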